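I start with what is drawn. `C[CH:8]=[N+:3]=[N-:1]` carries a methyl group on C8. N3 sits in the middle of the chain with the formal positive charge, and N1 at the far end has the formal negative charge and bears nothing. `c1coc([C:7]#[CH:6])n1` has its triple bond between C6 and C7. C7 carries the oxazole ring, and C6 carries only a hydrogen.

Two bonds form on each path, and a ring of five atoms closes. I see two ways to pair the ends. One pairing is `C[CH:8]=[N+:3]=[N-:1].c1coc([C:7]#[CH:6])n1>>C[C@H:8]1[N:3]=[N:1][C:7](c2ncco2)=[CH:6]1`. There C8-C6 forms and N1-C7 forms. The carbon bearing the oxazole ring ends up bonded to nitrogen, and this is the substituted carbon at nitrogen path. The other pairing is `C[CH:8]=[N+:3]=[N-:1].c1coc([C:7]#[CH:6])n1>>C[C@H:8]1[N:3]=[N:1][CH:6]=[C:7]1c1ncco1`. Here C8-C7 forms and N1-C6 forms. The carbon bearing the oxazole ring ends up bonded to carbon, and this is the substituted carbon at carbon path. On both, C8-N3 drops to a single bond and C6-C7 drops to a double bond.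

Which pairing comes out ahead? I take up the forecaster's reasoning. The forecaster reasoned that C8 would be the nucleophilic end and that N1 would be the weaker partner. The forecaster thought that the oxazole ring would polarize the alkyne and make C6 the more electrophilic site. The best match should then be C8 with C6 and N1 with C7. The other pairing would bring the methyl-bearing C8 up against the ring-bearing C7 at an added cost. The forecaster expected that the substituted carbon at nitrogen path would have the lower barrier, and that the gap would be clear.

The setting, unless another is named: electronic energy, ωB97M-V/def2-TZVP//B3LYP-D3(BJ)/def2-SVP, the gas phase; a barrier is measured from the separated molecules. On the ordering of the two barriers, the blind forecast that the substituted carbon at nitrogen path would have the lower barrier does not hold: the barrier in electronic energy above the separated molecules at ωB97M-V/def2-TZVP//B3LYP-D3(BJ)/def2-SVP in the gas phase on the substituted carbon at nitrogen path, 11.6 kcal/mol, is higher than that on the substituted carbon at carbon path, 8.5 kcal/mol. The blind forecast of 2.5 kcal/mol for the gap by which the substituted carbon at nitrogen path would lie below the other, both barriers taken in electronic energy above the separated molecules at ωB97M-V/def2-TZVP//B3LYP-D3(BJ)/def2-SVP in the gas phase, came out 5.6 kcal/mol too large.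

Now I walk up to each saddle point. How far have the new bonds come? Bond orders are Wiberg bond orders in the IAO basis, at B3LYP-D3(BJ)/def2-SVP. At each transition state the reacting atoms form a ring of five atoms. I take the pairing of C8 with C6 and find 2.17 Å for C8-C6 and 2.53 Å for N1-C7 at the transition state of the substituted carbon at nitrogen path. C8-C6 has made 32% of its change in bond order, and N1-C7 has made 16% of its change in bond order. C8-C6 is further along than N1-C7 at the transition state of the substituted carbon at nitrogen path.

I move to the pairing of C8 with C7 and find 2.28 Å for C8-C7 and 2.34 Å for N1-C6 at the transition state of the substituted carbon at carbon path. C8-C7 has made 27% of its change in bond order, and N1-C6 has made 21% of its change in bond order. I note both values and add nothing to them. Where do the two saddle points sit on their paths? The transition state is early in both paths.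

Now I set the paths side by side and commit. The barrier in electronic energy above the separated molecules at ωB97M-V/def2-TZVP//B3LYP-D3(BJ)/def2-SVP in the gas phase of the substituted carbon at carbon path lies 3.1 kcal/mol below that of the substituted carbon at nitrogen path. My verdict on the fork is plain: the substituted carbon at carbon path is favoured over the substituted carbon at nitrogen path, of the paths computed.

What about the products? The reaction energy in electronic energy between the separate, relaxed molecules of the two sides at ωB97M-V/def2-TZVP//B3LYP-D3(BJ)/def2-SVP in the gas phase on the substituted carbon at carbon path, -64.4 kcal/mol, is lower than that on the substituted carbon at nitrogen path, -61.8 kcal/mol.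

One check remains, at the level used for the geometries: the barrier in electronic energy above the separated molecules at B3LYP-D3(BJ)/def2-SVP in the gas phase on the substituted carbon at nitrogen path, 8.3 kcal/mol, is higher than that on the substituted carbon at carbon path, 5.2 kcal/mol.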